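Start with what sits on the reacting atoms. The left side has two molecules: `CO[B:1](OC)[CH2:2]/[CH:8]=[CH:6]/C`, where boron B1 carries two methoxy groups and a carbon chain through its methylene end C2, and `FC[CH:9]=[O:4]`, where the carbonyl carbon C9 carries a fluoromethyl group. The right side has one molecule, `CO[B:1](OC)[O:4][C@@H:9](CF)[C@H:6](C)[CH:8]=[CH2:2]`. As drawn, from left to right, this step is an allylboration of an aldehyde.

In the boron compound the chain runs from C2 to C8, C8 is joined by a double bond to C6, and C6 carries a methyl group; that double bond is drawn trans. Two new bonds stand on the product side: C6-C9, joining the methyl-bearing alkene carbon to the carbonyl carbon, and B1-O4, joining boron to the carbonyl oxygen. C2-B1 is gone. The chain is now attached through C6, and C2 is a terminal methylene. C8-C2 rises to a double bond, C6-C8 drops to a single bond, and O4-C9 drops to a single bond. On the product side B1 has three oxygens on it, O4 among them. C6 and C9, both double-bond carbons on the left, are neighbouring stereocentres on the right, each drawn with a defined configuration.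

The geometries, the harmonic frequencies and the energies all come from one level, B3LYP-D3(BJ)/def2-SVP in the gas phase; the class is one in which two molecules become one; the two reaction energies told here are taken between the separate, relaxed molecules of the two sides, as the product side's energy less the reactant side's; 298.15 K, every species an ideal gas at 1 atm. For this step the calculation gives a reaction energy of -47.7 kcal/mol in electronic energy and of -30.6 kcal/mol in free energy: its correction is +17.1 kcal/mol. The entropy term alone comes to +13.5 kcal/mol: the product is one molecule where two moved and turned freely, and that motion is now vibration; the rest of the correction, +3.6 kcal/mol, is zero-point energy and thermal enthalpy. For the 22,021 computed steps of whatever class in which two molecules become one, the largest with 28 non-hydrogen atoms, the median correction is +18.1 kcal/mol, four in five from +16.1 kcal/mol to +19.7 kcal/mol; for a step whose class is not counted, that gives: electronic reaction energy plus 18.1 kcal/mol, margin 2.0 kcal/mol. That margin comes from the classes counted, most of them cycloadditions, and does not hold for every class: many steps that join two molecules add only about 15 kcal/mol. In this class by itself 98 steps are counted: a median correction of +16.9 kcal/mol, with four in five from +15.9 kcal/mol to +18.5 kcal/mol; this step lies inside that range. The reaction energy in free energy of a further step of this class is estimated by its electronic reaction energy plus 16.9 kcal/mol, the margin being 1.6 kcal/mol, as far as that range reaches from the median; a margin here is on the correction alone, not on the reaction energy's own accuracy. For this step the count of molecules alone leads to -29.6 kcal/mol, the calculation to -30.6 kcal/mol: a gap of 1.0 kcal/mol, inside the count's margin of 2.0 kcal/mol. The class's rule on this step: -47.7 kcal/mol plus 16.9 kcal/mol gives -30.8 kcal/mol, 0.2 kcal/mol from the computed -30.6 kcal/mol, inside the class's margin of 1.6 kcal/mol; on this step the class's rule is the closer of the two.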